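What the forecaster could see: the drawn structures, the bonds that change, the level, the medium and what was asked. What it could not see: any number of the calculation. The step as drawn is `CS(=O)(=O)[N:3]=[N+:2]=[N-:7].CO[C:9](C)=[CH2:5]>>CO[C@:9]1(C)[N:3](S(C)(=O)=O)[N:2]=[N:7][CH2:5]1`.

As drawn, from left to right, this step is a 1,3-dipolar cycloaddition of an azide to an alkene.

Partner A is `CS(=O)(=O)[N:3]=[N+:2]=[N-:7]`, which bears N2, N3 and N7, and partner B is `[CH2:5]=[C:9](C)OC`, which bears C5 and C9. In partner A, N3 carries the sulfonyl group and N7 is the free end of the chain. In partner B, C9 carries the methoxy group and the methyl group, and C5 is the methylene end. Two bonds form, N3-C9 and N7-C5, so a ring of five atoms closes.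

The forecaster reasoned that the sulfonyl group would lower the empty orbital of partner A and that the methoxy group would push density onto C5. It expected N7 to carry the larger coefficient in that empty orbital. The forecaster concluded that N7 reaching toward C5 would be the primary contact. C9 was expected to build up positive character, and the forecaster inferred that N3-C9 would trail well behind. The forecaster expected N7-C5 to be clearly the shorter of the two at the transition state, with N3-C9 considerably longer. The forecaster judged that the transition state would be central, with the primary bond partly formed and the other barely started. The forecaster reasoned that a partner like A would add readily to a partner like B, and that the barrier should reflect this.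

Now the optimised saddle point. The structure has N3-C9 measuring 2.46 Å at the transition state. The forecast of 2.50 Å for N3-C9 is 0.04 Å longer than the calculated value and counts as a hit. For the other new bond, the calculation has N7-C5 measuring 2.07 Å. The forecast of 2.05 Å for N7-C5 is 0.02 Å shorter than the calculated value and counts as a hit. For scale, the closed ring has N3-C9 measuring 1.50 Å at the product end of the path and N7-C5 measuring 1.46 Å.

Next, how far the bonds have come. A note on the measures first: charges are IAO charges and bond orders are Wiberg bond orders in the IAO basis, at B3LYP-D3(BJ)/def2-SVP. The two new bonds stand at an N3-C9 bond order of 0.14 at the transition state and an N7-C5 bond order of 0.41. Inside partner A the saddle point has an N3-N2 bond order of 1.33 and an N2-N7 bond order of 2.09. Partner B contributes a C9-C5 bond order of 1.45. N3-C9 has made 15% of its change in bond order, and N7-C5 has made 40% of its change in bond order. The two forming bonds have made 28% of their change in bond order on average. The blind forecast that the transition state would be central does not hold: the saddle point is early. The path has a single stage. Along the path N7-C5 changes before N3-C9.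

On to the frontier orbitals of the separate partners: the gap from the HOMO of partner A to the LUMO of partner B at B3LYP-D3(BJ)/def2-SVP, 9.0 eV, is larger than the gap from the HOMO of partner B to the LUMO of partner A at B3LYP-D3(BJ)/def2-SVP, 3.9 eV. Charge next: partner B has given up 0.29 e of charge at the transition state, and partner A has taken up 0.29 e of charge at the transition state.

Energies now. Energies are given in electronic energy at ωB97M-V/def2-TZVP//B3LYP-D3(BJ)/def2-SVP in the gas phase and a barrier is counted from the separated molecules, unless something else is named. Across the whole step the calculation has a -26.7 kcal/mol reaction energy at ωB97M-V/def2-TZVP//B3LYP-D3(BJ)/def2-SVP in the gas phase, in electronic energy, between the separate, relaxed molecules of the two sides. Pulling the saddle point apart into its two partners: the 26.2 kcal/mol of electronic energy to distort partner A, the 10.5 kcal/mol of electronic energy to distort partner B and the electronic interaction energy of -28.9 kcal/mol between them add up to the barrier of 7.8 kcal/mol in electronic energy above the separated molecules at B3LYP-D3(BJ)/def2-SVP in the gas phase. The electronic distortion energy of partner B at B3LYP-D3(BJ)/def2-SVP in the gas phase, 10.5 kcal/mol, is smaller than that of partner A, 26.2 kcal/mol. Last comes a barrier of 16.3 kcal/mol at ωB97M-V/def2-TZVP//B3LYP-D3(BJ)/def2-SVP in the gas phase, in electronic energy, above the separated molecules. The blind forecast of 15.0 kcal/mol for the barrier in electronic energy above the separated molecules at ωB97M-V/def2-TZVP//B3LYP-D3(BJ)/def2-SVP in the gas phase lies 1.3 kcal/mol under the calculated value and counts as a hit.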